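Today's step is `C[CH2:9][C:6](N)(N)[CH:3](C)[OH:7]>>C[CH2:9][CH:3](C)[C:6](N)(N)[OH:7]`. On seeing these structures, the forecaster thought that two groups would trade places in one motion, with the ethyl group sliding from C6 to C3 and the oxygen sliding from C3 to C6.

Read the drawing with me before we go on. In the reactant, C6 carries two amino groups and the ethyl group, bound through C9, and C3 carries a methyl group and the hydroxyl oxygen O7. In the product, C9 is bound to C3 and O7 to C6, and the two amino groups stay on C6. What has to change? C3-C9 and C6-O7 form, and C6-C9 and C3-O7 break. At the transition state the reacting atoms C3, C6, C9 and O7 make a ring of four atoms, so sketch that ring on your page.

How hard should this be? The forecaster judged a double shift of two sigma-bonded groups to be intrinsically difficult. It reasoned that the migrating carbon would have no low-lying orbital to bridge with. It reasoned as well that the oxygen would have to give up a strong bond to C3 before its new bond to C6 had developed. The forecaster expected some help from C6: the lone pairs of the two amino groups could donate into any electron deficiency as the ethyl carbon pulled away. That donation should lower the barrier somewhat, but the forecaster concluded that the four-center carbon migration would still dominate.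

And the geometry? The forecaster pictured the ethyl carbon as a bridging alkyl carbon in a four-center arrangement. It reasoned that the C3-C9 distance should be that of such a bridge. The forecaster reasoned that the smaller oxygen and the shorter starting bond should leave C3-O7 the shorter of the two distances. Both distances should lie between bonded and nonbonded values, and the forecaster concluded that the transition state would be central.

Now let us open the calculation. You need one convention for every energy from here on: energies are given in electronic energy at M06-2X/def2-TZVP//B3LYP-D3(BJ)/def2-SVP in the gas phase, unless something else is named, and a barrier is counted from the minimum at the reactant end of the path. So how high is the climb? The calculation gives a 96.4 kcal/mol barrier in electronic energy above the minimum at the reactant end of the path at M06-2X/def2-TZVP//B3LYP-D3(BJ)/def2-SVP in the gas phase. The blind forecast of 50.0 kcal/mol for the barrier in electronic energy above the minimum at the reactant end of the path at M06-2X/def2-TZVP//B3LYP-D3(BJ)/def2-SVP in the gas phase was 46.4 kcal/mol too low. And the two ends of the path? Next comes a -3.2 kcal/mol reaction energy in electronic energy between the minima at the two ends of the path at M06-2X/def2-TZVP//B3LYP-D3(BJ)/def2-SVP in the gas phase.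

Turn now to the saddle point. What do you get for the new carbon-carbon bond? Its target is C3-C9 measuring 1.54 Å at the product end of the path, and the optimised structure has C3-C9 measuring 2.17 Å at the transition state. The forecast of 2.15 Å for C3-C9 was 0.02 Å too short, which counts as a hit. Take the oxygen's old bond next, which starts from C3-O7 measuring 1.41 Å at the reactant end of the path and reaches C3-O7 measuring 1.98 Å at the transition state. The forecast of 1.95 Å for C3-O7 was 0.03 Å too short, which counts as a hit. What of the other two bonds? The carbon bond on C6 begins with C6-C9 measuring 1.54 Å at the reactant end of the path and arrives at C6-C9 measuring 2.40 Å at the transition state. The oxygen's incoming bond shows C6-O7 measuring 2.39 Å, with C6-O7 measuring 1.42 Å at the product end of the path as its target.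

How far has each bond come? For that you need a second convention: bond orders are Wiberg bond orders in the IAO basis and charges are IAO charges, at B3LYP-D3(BJ)/def2-SVP. Take the breaking bonds: C6-C9 stands at 81% of its change in bond order at the transition state, and C3-O7 stands at 65% of its change in bond order. Then the forming bonds: C3-C9 stands at 39% of its change in bond order, while C6-O7 stands at 6% of its change in bond order. Put the raw values side by side and you read that the bond order of C3-C9 at the transition state, 0.39, is larger than that of C6-O7, 0.08. Within the breaking pair, the bond order of C6-C9 at the transition state, 0.19, is smaller than that of C3-O7, 0.35.

Where does the oxygen's new bond stand among the four? C3-O7 is further along than C6-O7 at the transition state, and along the path C6-O7 lags behind C6-C9. The calculation also assigns a synchronicity of 0.65 at the transition state. Along the path the bonds change in one stage. On average the four forming and breaking bonds stand at 48% of their change in bond order at the transition state. The blind forecast that the transition state would be central holds: the saddle point is central.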